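The ethyl member is `CCC/[C:1]([CH2:2]CC)=[O+:7]/[O-:6]>>CCC/[C:1](=[CH:2]/CC)[O:7][OH:6]`, and the acetoxymethyl member is `CC(=O)OCC/[C:1]([CH2:2]COC(C)=O)=[O+:7]/[O-:6]>>CC(=O)OCC/[C:1](=[CH:2]/COC(C)=O)[O:7][OH:6]`. Each of the two reactions drawn here, read from left to right, is a 1,4-shift of a hydrogen from the syn alkyl group of a carbonyl oxide to its end oxygen.

Both reactions share one working end: C1 is double-bonded to O7, O7 is single-bonded to O6, O7 carries a formal plus charge and O6 a formal minus charge. C2 is joined to C1 and holds two hydrogens, one of them named H2. In the drawn step, H2-O6 forms and H2-C2 breaks. C2-C1 rises to a double bond, and C1-O7 drops to a single bond. O7 and O6 stay joined.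

The one change sits directly on C2, an atom that gives up a bond to hydrogen. The ethyl member has an ethyl group there. The acetoxymethyl member has an acetoxymethyl group there: a methylene carbon joined through oxygen to an acetyl unit, which makes an acetate ester. The two chains on C1 are drawn alike in each member, and the chain on the far side of C1 carries the matching end group.

Each product is an alkene with a hydroperoxide group on C1: C1 holds O7, O7 holds O6, O6 holds the former H2, and neither oxygen carries a formal charge. C2 keeps its group and one hydrogen.

No structure is optimised anew in the solvent model: the geometries are the gas-phase ones; electronic energy and the level B3LYP-D3(BJ)/def2-SVP hold for every barrier here; a gap is called only where it is larger than 1.0 kcal/mol; both members' barriers are counted from the reactant at its lowest located minimum. In the gas phase, the ethyl member has a barrier of 18.4 kcal/mol and the acetoxymethyl member one of 17.3 kcal/mol; between the two lies a gap of 1.1 kcal/mol, the acetoxymethyl member being the lower. The ethyl member's barrier stands at 21.6 kcal/mol and the acetoxymethyl member's at 19.5 kcal/mol in a conductor-like polarizable continuum model of acetonitrile: the two lie 2.1 kcal/mol apart, and the acetoxymethyl member has the lower barrier. The ethyl member's barrier moves by +3.2 kcal/mol from the gas phase to the conductor-like model of acetonitrile, the acetoxymethyl member's by +2.2 kcal/mol; taken as the acetoxymethyl member's barrier less the ethyl member's, the gap is -1.1 kcal/mol in the gas phase and -2.1 kcal/mol in the conductor-like model of acetonitrile, a move of 1.0 kcal/mol. Over 82 counted pairs, made of 38 reactions of this class, the median size of a barrier's move is 2.2 kcal/mol, that of a gap's move 0.9 kcal/mol; 1.9 kcal/mol or less holds for eight of ten gaps; of the 54 pairs whose gap is called in the gas phase, the order is kept in the conductor-like model of acetonitrile by 46, turned round by 1 and too close to call for 7; the count holds this pair too. Turning to a further pair of the class, the estimate of the gap in the conductor-like model of acetonitrile is the gap in the gas phase, to within 1.9 kcal/mol in eight cases of ten; a single barrier is another matter: its median move, 2.2 kcal/mol, is at least twice the gap's, 0.9 kcal/mol; the 1.9 kcal/mol comes from the spread of the gaps' moves and holds nothing of the error of the continuum model. This pair's own move of the gap, 1.0 kcal/mol, lies within the 1.9 kcal/mol of eight in ten; the pair's order holds: the acetoxymethyl member has the lower barrier in the gas phase and in the conductor-like model of acetonitrile.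

How often such an estimate holds was counted on some computed cases of the class; for further cases it may hold less often.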